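You begin with the groups on the reacting atoms, and the drawing holds them all: `[CH:3]#[N+:1][O-:5].CCS(=O)(=O)[C:2]#[N:9]>>CCS(=O)(=O)[c:2]1[o:5][n:1][cH:3][n:9]1`. The step drawn here, read from left to right, is a 1,3-dipolar cycloaddition of a nitrile oxide to a nitrile.

What does the left-hand molecule, `[CH:3]#[N+:1][O-:5]`, carry? It is a chain of three heavy atoms, C3, N1 and O5. C3 bears one hydrogen and is triply bonded to N1. N1 carries the formal positive charge, and O5, at the end of the chain, carries the formal negative charge.

And the right-hand molecule, `CCS(=O)(=O)[C:2]#[N:9]`? Its reacting atoms are the two atoms of the cyano group, C2 and N9, joined by a triple bond. N9 is the open end and bears no substituent. C2 bears the sulfur of an ethylsulfonyl group. That sulfur holds two doubly bonded oxygens and an ethyl chain, and none of these atoms stands in a bond that changes.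

Which bonds change, then? Two bonds form, and each joins one molecule to the other. C3-N9 forms between the hydrogen-bearing carbon and the open nitrogen end of the cyano group. O5-C2 forms between the oxygen and the cyano carbon. C3-N1 drops from a triple to a double bond. N9-C2 drops from a triple to a double bond as well. N1-O5 is drawn as a single bond on both sides.

What is new in the product, `CCS(=O)(=O)[c:2]1[n:9][cH:3][n:1][o:5]1`? It has a five-membered ring of O5, N1, C3, N9 and C2, with the hydrogen on C3 and the ethylsulfonyl group on C2.

The geometries come from B3LYP-D3(BJ)/def2-SVP; the barriers, electronic energies in the gas phase, count from the separated molecules. Between B3LYP-D3(BJ)/def2-SVP and ωB97M-V/def2-TZVP this step's barrier moves by +4.6 kcal/mol: from 7.5 kcal/mol to 12.1 kcal/mol. That move has a median of +3.8 kcal/mol in its class (63 steps computed alike) and runs from +3.1 kcal/mol to +4.5 kcal/mol in eight of ten: this step lies over the upper end of that span. For a next step of this class computed alike: add the class's median to the barrier at B3LYP-D3(BJ)/def2-SVP and allow for 0.7 kcal/mol: in eight of ten or more of these steps the sum lay that near the barrier at ωB97M-V/def2-TZVP. This step's own sum, 11.3 kcal/mol, misses its barrier at ωB97M-V/def2-TZVP by 0.8 kcal/mol: more than the allowance; with nothing added the two barriers lie 4.6 kcal/mol apart; this step is itself among the 63 steps counted.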